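In `CCC(=O)[N-:6][N+:3](C)=[CH2:8].C[C:4]#[C:7]C(F)(F)F>>CCC(=O)[N:6]1[N:3](C)[CH2:8][C:4](C)=[C:7]1C(F)(F)F` two bonds have to be made, C8-C4 and N6-C7, and none is broken outright. The step drawn here, read from left to right, is a 1,3-dipolar cycloaddition of an azomethine imine to an alkyne. The azomethine imine is an open chain of three heavy atoms, C8, N3 and N6. C8 is a methylene end carrying two hydrogens, joined by a double bond to N3. N3 carries a methyl group and the formal positive charge. N6 carries the formal negative charge and a propanoyl group, attached through its carbonyl carbon. The alkyne has its triple bond between C4 and C7, with a methyl group on C4 and a trifluoromethyl group on C7. Its two ends differ, and the drawing pairs them in one particular way: the methylene end C8 meets C4, the carbon with the methyl group, and N6 meets C7, the carbon with the trifluoromethyl group. C8-N3 drops to a single bond, and C4-C7 goes from triple to double as drawn. The product is a neutral five-membered ring of two nitrogens and three carbons. In it N6 is an amide nitrogen, N3 a neutral amine nitrogen, C8 a ring methylene, and C4 and C7 are the two ends of the ring's double bond. Electronic energies in the gas phase, barriers from the separated molecules; both levels on geometries from B3LYP-D3(BJ)/def2-SVP. This step's barrier reads 16.0 kcal/mol at B3LYP/def2-SVP and 7.0 kcal/mol at B3LYP-D3(BJ)/def2-SVP, a move by -9.0 kcal/mol. Of its class 54 steps are computed alike: for them that move has a median of -7.6 kcal/mol, and eight of ten lie between -9.3 kcal/mol and -6.8 kcal/mol: this step lies inside that span. For a next step computed alike expect the barrier at B3LYP-D3(BJ)/def2-SVP within 1.7 kcal/mol of its barrier at B3LYP/def2-SVP plus the class's median: eight of ten or more of the counted steps lay inside. Left as it stands, this step's 16.0 kcal/mol at B3LYP/def2-SVP lies 9.0 kcal/mol from its barrier at B3LYP-D3(BJ)/def2-SVP; adding the median gives 8.4 kcal/mol and leaves 1.4 kcal/mol: within the allowance. None of the 54 steps counted is this step.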